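The isopropyl member: `C[CH2:4][OH:7].CC(C)[N:1]=[CH2:5]>>C[CH:4]=[O:7].CC(C)[NH:1][CH3:5]`

The 3,5-difluorophenyl member: `C[CH2:4][OH:7].Fc1cc(F)cc([N:1]=[CH2:5])c1>>C[CH:4]=[O:7].Fc1cc(F)cc([NH:1][CH3:5])c1`

The two reactions shown share their class: either one, taken from left to right as drawn, is an uncatalysed transfer of two hydrogens from an alcohol to an imine.

The single change between the two structures: the group on N1 is isopropyl in the isopropyl member and 3,5-difluorophenyl in the 3,5-difluorophenyl member. Left-hand side of each: ethanol plus an imine, with N1 double-bonded to the methylene carbon C5 and carrying the varied group. Right-hand side of each: acetaldehyde plus a secondary amine, with N1 now bearing the former H7 and C5 now a methyl carbon.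

Bond bookkeeping, identical for both members. New on the right-hand side: H4-C5 and H7-N1. Gone from the left-hand side: H4-C4 and O7-H7, both in the ethanol. C5-N1 drops to a single bond. C4-O7 rises to a double bond.

Where the varied group sits: directly on N1, on both sides, so it stands on an atom whose bonds change, and C5 is the next atom along from N1. In the isopropyl member, the group's central carbon is attached to N1. In the 3,5-difluorophenyl member, a ring carbon is attached to N1, and each fluorine sits on a ring carbon two ring bonds away from that one.

What is compared throughout is the electronic reaction energy in the gas phase; either member's reaction energy is a difference between the separate, relaxed molecules of the two sides: right-hand side less left-hand side; the structures of reactants and products were optimised once, at B3LYP-D3(BJ)/def2-SVP, and both levels use them; lower means more negative or less positive, and a lower member is named only where the two differ by more than 1.0 kcal/mol.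

The isopropyl member's reaction energy at B3LYP-D3(BJ)/def2-SVP amounts to -9.2 kcal/mol, the 3,5-difluorophenyl member's to -16.4 kcal/mol; the difference comes to 7.2 kcal/mol, and the lower value belongs to the 3,5-difluorophenyl member.

The reaction energies at ωB97M-V/def2-TZVP are -7.8 kcal/mol (the isopropyl member) and -13.6 kcal/mol (the 3,5-difluorophenyl member); the two differ by 5.8 kcal/mol, with the 3,5-difluorophenyl member the lower.

The 3,5-difluorophenyl member's reaction energy less the isopropyl member's equals the energy of an exchange on paper, in which the 3,5-difluorophenyl member's reaction runs forwards and the isopropyl member's backwards.

From B3LYP-D3(BJ)/def2-SVP to ωB97M-V/def2-TZVP, +1.4 kcal/mol is the shift of the isopropyl member's reaction energy and +2.8 kcal/mol that of the 3,5-difluorophenyl member's; the difference reads -7.2 kcal/mol at B3LYP-D3(BJ)/def2-SVP and -5.8 kcal/mol at ωB97M-V/def2-TZVP and so changes by 1.4 kcal/mol.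

The count for this class covers 166 pairs built from 154 reactions: this change of level shifts a reaction energy by 1.7 kcal/mol and the difference within a pair by 0.7 kcal/mol, median sizes; in eight pairs out of ten the difference changes by at most 1.3 kcal/mol; a lower member is named at B3LYP-D3(BJ)/def2-SVP in 111 pairs; at ωB97M-V/def2-TZVP that member stays lower in 106, gives way in none, and the call is too close in 5; this pair was itself counted.

On a further pair from this class, the difference at B3LYP-D3(BJ)/def2-SVP is kept as the estimate at ωB97M-V/def2-TZVP, with 1.3 kcal/mol either way covering eight cases out of ten; of the 111 ranked pairs the ranking survives in 106; the 0.7 kcal/mol of a difference compares with 1.7 kcal/mol for a reaction energy on its own: at least double; the accuracy of either level is not what these counts test.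

This pair: a change of 1.4 kcal/mol in the difference, outside the 1.3 kcal/mol that covers eight pairs in ten; the 3,5-difluorophenyl member stays the lower member, at B3LYP-D3(BJ)/def2-SVP and at ωB97M-V/def2-TZVP.

How often such an estimate holds was counted on some computed cases of the class; for further cases it may hold less often.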